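The question is which bonds change in `O=[C:3]=[CH:2]Cl.O=[C:8]=[CH:1]Cl>>O=[C:3]1[C@@H:2](Cl)[C:8](=O)[C@@H:1]1Cl`, and where this step stands in its class.

Each reactant, `O=[C:3]=[CH:2]Cl` and `O=[C:8]=[CH:1]Cl`, carries one chlorine and one hydrogen on its terminal carbon, C2 and C1 respectively. That carbon is doubly bonded to a central carbon, C3 and C8 respectively, which bears a doubly bonded oxygen. As drawn, from left to right, this step is a [2+2] cycloaddition of two ketenes to a cyclobutane-1,3-dione.

The product, `O=[C:3]1[C@@H:2](Cl)[C:8](=O)[C@@H:1]1Cl`, has its ring in the order C3, C2, C8, C1. Two bonds form. C2-C8 joins the chlorine-bearing carbon of one reactant to the central carbon of the other, and C3-C1 joins the same two kinds of carbon with the roles of the reactants exchanged. No drawn bond breaks outright: C2-C3 drops to a single bond, and C1-C8 drops to a single bond. C2 and C1 each now hold chlorine, hydrogen and two ring carbons, and both are stereocentres, with configurations as drawn.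

Reaction energies are differences between the separate, relaxed molecules of the two sides; the energies are electronic, in the gas phase; both levels are run on one set of geometries, from B3LYP-D3(BJ)/def2-SVP. At B3LYP-D3(BJ)/def2-SVP this step's reaction energy is -33.0 kcal/mol; at B3LYP-D3(BJ)/def2-TZVP it is -27.2 kcal/mol; the shift is +5.8 kcal/mol. For this class (52 counted steps), the median shift is +6.9 kcal/mol, with eight of ten between +6.0 kcal/mol and +8.0 kcal/mol; among those counted, this step lies under that span. For a further step in this class, the class's rule gives that step's reaction energy at B3LYP-D3(BJ)/def2-TZVP as the one at B3LYP-D3(BJ)/def2-SVP plus 6.9 kcal/mol, usually to within 1.1 kcal/mol (how far that span reaches from its median); the margin is on the shift between the two levels alone, not on how accurate either level is. On this step: -33.0 kcal/mol plus 6.9 kcal/mol gives -26.1 kcal/mol, against -27.2 kcal/mol at B3LYP-D3(BJ)/def2-TZVP, 1.1 kcal/mol away, inside the margin; a step beyond the span's end nearer the median can still lie inside the margin, which is the span's longer side.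

How often such an estimate holds was counted on some computed cases of the class; for further cases it may hold less often.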